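`C[CH:9](C)[CH:4]=O.C[CH:1](C)O`

C1-C4 forms, H1-C9 forms, C1-H1 breaks and C9-C4 breaks in `C[CH:9](C)[CH:4]=O.C[CH:1](C)O>>C[C:1](C)(O)[CH:4]=O.C[CH2:9]C`. In this step a carbon-carbon bond forms, a carbon-hydrogen bond forms, a carbon-carbon bond breaks and a carbon-hydrogen bond breaks; the steps of its class, steps that start from two molecules, taken from a public data set and computed anew, all share this pattern of bonds between the same elements. For the class it counts which bonds change and which of them share an atom, nothing else in the molecules; no member has more than 10 non-hydrogen atoms. The aldehyde `C[CH:9](C)[CH:4]=O` has its formyl carbon C4 bearing one hydrogen and a doubly bonded oxygen, and a single bond joins C4 to C9, a carbon that also bears two methyl groups and one hydrogen. The secondary alcohol `C[CH:1](C)O` has C1 as its central carbon, bearing two methyl groups, a hydroxyl group and the hydrogen H1. Neither reacting carbon carries a charge as drawn, and both molecules are open chains. In the exchange H1 passes from C1 to C9, and the formyl group passes from C9 to C1. At the saddle point the reacting atoms C1, H1, C9 and C4 form a ring of four atoms. New in the hydroxy aldehyde `C[C:1](C)(O)[CH:4]=O` is the C1-C4 bond: C1 now bears the formyl group in place of H1, beside its hydroxyl group and two methyl groups. New in propane, `C[CH2:9]C`, is the H1-C9 bond: C9 now bears the former H1 in place of the formyl group. Counted from the separated molecules: electronic energies, gas phase, geometries from B3LYP-D3(BJ)/def2-SVP throughout. The barrier of this step: 82.5 kcal/mol at B3LYP/def2-SVP; 75.3 kcal/mol at B3LYP-D3(BJ)/def2-SVP; the move, -7.2 kcal/mol. Its class, 86 steps computed alike, has a median of -5.7 kcal/mol for that change, with eight of ten from -6.9 kcal/mol to -4.4 kcal/mol: this step lies under the lower end of that span. What to allow for on a next step of this class computed alike: 1.3 kcal/mol around the barrier at B3LYP/def2-SVP with the class's median added, as in eight of ten or more of these steps. With nothing added this step's barriers at B3LYP/def2-SVP and at B3LYP-D3(BJ)/def2-SVP lie 7.2 kcal/mol apart; the sum with the median, 76.8 kcal/mol, is 1.5 kcal/mol off, outside the allowance. This step is one of the 86 steps counted.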